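The question: which bonds change in this step, between which labelled atoms, and how high is its barrier?

In `CC(=O)[N-:5][N+:1](C)=[CH2:9].C[C:3]#[C:4]CO>>CC(=O)[N:5]1[N:1](C)[CH2:9][C:4](CO)=[C:3]1C`, an acetyl group sits on N5 and a methyl group on N1, the two nitrogens are bonded to each other, and C9 is an unsubstituted methylene end, double-bonded to N1. On the other molecule, a methyl group sits on C3 and a hydroxymethyl group on C4, and a triple bond joins these two carbons. As drawn, from left to right, this step is a 1,3-dipolar cycloaddition of an azomethine imine to an alkyne.

The azomethine imine `[CH2:9]=[N+:1](C)[N-:5]C(C)=O` carries two formal charges as drawn: minus on N5 and plus on N1. Its three atoms C9, N1 and N5 form a chain, and the two ends of this chain, C9 and N5, are the atoms that bond to the alkyne. The alkyne `C[C:3]#[C:4]CO` carries no formal charge. Its hydroxyl group stands on the carbon attached to C4, and none of its bonds changes in this step.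

Two bonds form. The methylene carbon C9 bonds to C4, the alkyne carbon with the hydroxymethyl group: C9-C4 is a new bond. The acetylated nitrogen N5 bonds to C3, the alkyne carbon with the methyl group: N5-C3 is a new bond. In the same step, C9-N1 drops to a single bond and C4-C3 drops to a double bond.

The product `CC(=O)[N:5]1[C:3](C)=[C:4](CO)[CH2:9][N:1]1C` holds a new five-membered ring of N5, N1, C9, C4 and C3, with no formal charge on either nitrogen. Its one carbon-carbon double bond lies between C3 and C4, and C9 is now a ring methylene between N1 and C4.

In this class two molecules meet at the saddle point; level, geometries and harmonic frequencies: B3LYP-D3(BJ)/def2-SVP, gas phase; both barriers count from the separated molecules. Added here is the change in zero-point energy, the energy that a molecule's vibrations keep even at absolute zero. 8.5 kcal/mol in electronic energy, 9.7 kcal/mol with zero-point energy: a correction of +1.2 kcal/mol. 54 reactions of the class are counted: their median correction is +1.0 kcal/mol, and four of five run from +0.7 kcal/mol to +1.2 kcal/mol. Among these reactions a correction of +1.0 kcal/mol brought the electronic barrier to the one with zero-point energy, within a margin of 0.3 kcal/mol, in at least four cases in five. Here: 8.5 kcal/mol plus 1.0 kcal/mol makes 9.5 kcal/mol, against 9.7 kcal/mol computed: 0.2 kcal/mol apart, inside the margin.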